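The alkene `[CH2:2]=[C:10](C)Br` carries a methyl group and a bromine on one olefinic carbon, C10, while the other, C2, is an unsubstituted methylene end. Its partner, the peracid `C[C:7](=[O:8])[O:4][OH:3]`, holds a chain that runs from the carbonyl oxygen O8 through the carbon C7 and the inner peroxide oxygen O4 to the terminal oxygen O3, which bears the hydrogen H3. The labelled reaction is `C[C:10](Br)=[CH2:2].C[C:7](=[O:8])[O:4][OH:3]>>C[C@:10]1(Br)[CH2:2][O:3]1.C[C:7]([OH:8])=[O:4]`.

The products fix what has to happen. O3 ends up in a three-membered ring, `C[C@:10]1(Br)[CH2:2][O:3]1`, so C2-O3 forms and C10-O3 forms. The peroxide link O3-O4 breaks. The hydrogen leaves its oxygen, so O3-H3 breaks, and it arrives at the former carbonyl oxygen, where H3-O8 forms, giving `C[C:7](=[O:4])[OH:8]`. In the drawings C2-C10 drops to a single bond, C7-O8 drops to a single bond, and O4-C7 rises to a double bond.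

Three questions remain open once the drawings have been read. The two ends of the alkene differ in their substituents: do the two bonds from carbon to O3 change at one pace? Does the hydrogen move while the peroxide bond is being cut, or at another stage of the path? And where on the path does the energy reach its top, and how high is it?

Two conventions are needed for the walk along the path. For the bonds, bond orders are Wiberg bond orders in the IAO basis. For the energies, what follows is electronic energy at B3LYP-D3(BJ)/def2-SVP in the gas phase wherever nothing else is named, with each barrier counted from the complex of the two partners.

The place to look on the reactant side of the path is O3 and its four neighbours: the two carbons, the hydrogen it still holds and the oxygen it must give up. In the calculation, 27% into the stretch of the path in which the bonds change, the electronic energy at B3LYP-D3(BJ)/def2-SVP in the gas phase stands at 20.6 kcal/mol above the complex of the two partners; C2-O3 is 2.01 Å long (bond order 0.28), C10-O3 is 2.34 Å long (0.15), H3-O8 is 1.64 Å long (0.14), O3-H3 is 1.01 Å long (0.72), O3-O4 is 1.76 Å long (0.63).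

The top of the path comes next. As to its position, the transition state lies at 37% of the stretch of the path in which the bonds change, and judged by how far the bond changes have come, the transition state is early. The computed climb to it is a barrier of 22.0 kcal/mol in electronic energy above the complex of the two partners at B3LYP-D3(BJ)/def2-SVP in the gas phase. A single-point energy on the same geometries yields a barrier of 32.1 kcal/mol in electronic energy above the complex of the two partners at ωB97M-V/def2-TZVP//B3LYP-D3(BJ)/def2-SVP in the gas phase.

Beyond the top, attention turns to the hydrogen between its two oxygens and to the substituted carbon. There, 75% into the stretch of the path in which the bonds change, the electronic energy at B3LYP-D3(BJ)/def2-SVP in the gas phase stands at 3.8 kcal/mol above the complex of the two partners; C2-O3 is 1.46 Å long (bond order 0.90), C10-O3 is 1.96 Å long (0.51), H3-O8 is 1.34 Å long (0.40), O3-H3 is 1.20 Å long (0.46), O3-O4 is 2.23 Å long (0.09).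

The question about the two ends of the alkene can now be settled: along the path C10-O3 lags behind C2-O3. For the hydrogen and the peroxide link, along the path O3-O4 changes before O3-H3, and along the path H3-O8 and O3-H3 change together. On the overall form of the process, along the path the bonds change in one stage.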